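How high is the barrier in this molecule? Start from the drawing: `c12c(cccc1)s[c:7](n2)[C@@H:4]1[N:9]([c:5]2nc(-c3c(OC)cccc3OC)cn[n:6]2)[CH2:2][CH2:3][CH2:1][CH2:8]1`. The saturated ring runs through N9, C2, C3, C1, C8 and C4, and closes back on N9. N9 is bonded to C5 of a triazine ring, another carbon of that ring carries a dimethoxyphenyl group, and C4 carries C7 of a benzothiazole. The motion is a piperidine ring leaving its chair. In the chair, C7 on C4 is axial. A chair with an axial group need not be the lower of the ring's two chairs. The energies and structures were computed with OrbMol v2 (a neural network potential).

The forecaster began at N9, bonded to the electron-poor triazine carbon C5, and took that nitrogen to be almost flat, its lone pair shared with the ring. That flatness, the forecaster reasoned, pressed the substituent on C4 against the triazine edge next to C5, which was why the benzothiazole stood axial and why the starting chair looked comfortable, probably the global minimum. Leaving it meant eclipsing along C2-C3-C1-C8, at the cost paid by a plain saturated ring, and the partly opened torsion at the flattened nitrogen seemed to trim that cost a little. Against this, the benzothiazole and the triazine had to stay roughly perpendicular, and some conjugation might be lost by twisting about C5-N9, so the forecaster let these effects nearly cancel and placed the barrier slightly under the plain value. The boat-like form was thought to keep the benzothiazole pseudo-axial, with the usual penalty of such a form trimmed by the flattened nitrogen and partly restored by leftover crowding. The dimethoxyphenyl group was judged a remote bystander.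

Gas-phase electronic energy is meant, counted from the starting minimum, unless said otherwise. The path from the drawn form reaches a saddle point 6.4 kcal/mol above the start in electronic energy. The path began from a single starting conformer. The guess for the barrier in electronic energy, 10.0 kcal/mol, lay 3.6 kcal/mol too high. Adding the vibrational terms gives a free energy barrier of 6.4 kcal/mol at 298 K (low modes treated after Grimme). The ring begins as a chair and finishes as a boat-like form. The opposite chair lies beyond this step and was not calculated. In the chair the total pucker of the ring is 0.53 Å, at the saddle point 0.59 Å, in the boat-like form 0.72 Å. In the chair the total of the bond angles around N9 is about 350°, at the transition state 360°, in the boat-like form about 360°. At the saddle point the tilt about C5-N9, counted from flat, comes to about 0°. The second minimum sits 2.9 kcal/mol above the first in electronic energy. In free energy at 298 K, end minus start is 2.8 kcal/mol. The guess of 5.0 kcal/mol for end minus start in electronic energy lay 2.1 kcal/mol too high. The boat-like form then holds a barrier of 3.5 kcal/mol in electronic energy for the way back. The potential was fitted to ωB97M-V/def2-TZVPD.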